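The question is which bonds change between which labelled atoms in the step `C[Si:6](C)(C)[N:7](c1cccc([N+](=O)[O-])c1)[CH:5]=[O:4]>>C[Si:6](C)(C)[O:4]/[CH:5]=[N:7]/c1cccc([N+](=O)[O-])c1`, and how high its barrier is.

The reactant `C[Si:6](C)(C)[N:7]([CH:5]=[O:4])c1cccc([N+](=O)[O-])c1` is a formamide whose nitrogen, N7, bears three groups: a trimethylsilyl group through Si6, a formyl group through C5, and a benzene ring. That ring carries a nitro group, with one ring carbon between the carbon bonded to N7 and the carbon bonded to the nitro group. Si6 bears three methyl groups beside N7. C5 bears one hydrogen and is joined to O4 by a double bond, and O4 has no other partner. The nitro group is drawn with a positive nitrogen and a negative oxygen, and the molecule is neutral overall.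

The step drawn here, read from left to right, is a 1,3-shift of a silyl group from nitrogen to oxygen.

Four atoms carry the change: Si6, N7, C5 and O4. N7, C5 and O4 form a chain of three atoms, and Si6 stands on the N7 end of it. The Si6-O4 bond forms. The Si6-N7 bond breaks. The N7-C5 bond rises to a double bond, and the C5-O4 bond drops to a single bond. The three methyl groups stay on Si6, the hydrogen stays on C5, and the ring with its nitro group stays on N7; none of their bonds changes. The product `C[Si:6](C)(C)[O:4]/[CH:5]=[N:7]/c1cccc([N+](=O)[O-])c1` is an isomer of the reactant: O4 now bears the trimethylsilyl group and C5, and N7 bears C5 and the ring alone.

In this class one molecule passes through the saddle point; level, geometries and harmonic frequencies: B3LYP-D3(BJ)/def2-SVP, gas phase; both barriers count from the reactant at its lowest located minimum. Zero-point energy is what a molecule's vibrations keep at absolute zero; a barrier takes in its change from starting point to saddle point. A correction of -0.4 kcal/mol leads from 20.1 kcal/mol in electronic energy to 19.7 kcal/mol with zero-point energy. Over 104 counted reactions of the class: a median of -0.5 kcal/mol, -0.8 kcal/mol to -0.3 kcal/mol for four in five. What to try on a further reaction of the class: take off 0.5 kcal/mol, allow a margin of 0.3 kcal/mol; at least four cases in five stayed inside that. Here: 19.6 kcal/mol with the median correction, 19.7 kcal/mol by the calculation: 0.1 kcal/mol apart, inside the margin.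

How often such an estimate holds was counted on some computed cases of the class; for further cases it may hold less often.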